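Let's begin with what the forecaster could see, and what it could not. It had the structures, the bonds that change and the question, and it had no number from any calculation. You get the same view: `c12n(C[C@@H]([N:7](CCN(C)C)CCC[CH2:1][Br:9])COc3c-2cccc3)c2cc(C(O)=O)ccc2c1C1CCCCC1>>O=C(O)c1ccc2c(c3-c4ccccc4OC[C@H]([N+:7]4(CCN(C)C)CCC[CH2:1]4)Cn3c2c1)C1CCCCC1.[Br-:9]`. In kind, the step is a ring closure in which an amine expels bromide from its own chain. What can you read off the drawing? C1 is the terminal carbon of a four-carbon chain on N7, and it bears Br9. N7-C1 forms and C1-Br9 breaks. The product carries a new five-membered ring, with a positive charge on its nitrogen and a bromide ion beside it.

What barrier would you guess from that alone? The forecaster reasoned that charge would separate in this step, and it thought that nothing around the molecule would stabilise that separation. It argued that the tether should lower the barrier, with a five-membered closure and bromide as a good leaving group to help. It judged that the substituents on N7 would raise the cost of quaternisation a little. It thought the large framework could help disperse the developing charge. From these effects the forecaster inferred one figure for the barrier.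

And the two changing bonds? The forecaster reasoned that the missing stabilisation would call for a strongly stretched C1-Br9, so that the departing bromide would carry much of the negative charge. It expected N7-C1 to be fairly short at the saddle point, but it thought the ring constraint and the substituents at nitrogen would keep the bond looser than its final length.

Now to the numbers. The source of the structures and energies is the neural network potential OrbMol v2. Barriers count from the reactant-side minimum, in gas-phase electronic energy, except where stated. Take the two sides of the step: they differ by a 5.3 kcal/mol reaction energy from the first minimum to the last, the products staying together as an ion pair. And how high is the climb between them? The computation finds a 33.1 kcal/mol barrier. The blind forecast of 23.0 kcal/mol for the barrier came out 10.1 kcal/mol too low. The path started from one initial conformer.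

What does the saddle point look like? Wiberg bond orders were taken from GFN2-xTB. The structure there has an N7-C1 bond order of 0.36 in the transition structure and a C1-Br9 bond order of 0.52. Take the breaking bond: the computed structures give a C1-Br9 distance of 1.95 Å in the path's first minimum and C1-Br9 at 2.54 Å in the transition state. The forecast of 2.55 Å for C1-Br9 ended up 0.01 Å too long. What about the forming bond? Here you have N7-C1 measuring 1.54 Å at the path's end and N7-C1 at 2.00 Å at the transition state. The guess of 2.08 Å for N7-C1 came out 0.08 Å too long. The potential was trained to match ωB97M-V in def2-TZVPD. The uphill reaction energy belongs to the gas phase. A polar solvent stabilises the ammonium and bromide ions, and there such a ring closure runs downhill.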